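Which bonds have to be made and broken in `CC(=O)OC[c:5]1[n:3][n:11][cH:4][n:2][n:8]1.[CH:6]#[CH:10]>>CC(=O)OC[C@:5]12[N:3]=[N:11][C@H:4]([N:2]=[N:8]1)[CH:10]=[CH:6]2`?

The step drawn here, read from left to right, is a Diels-Alder reaction of an azine with an alkyne.

Two bonds have to be made, C5-C6 and C4-C10, and the drawing marks none as broken outright. On the left stands a six-membered ring, a tetrazine, running C5, N3, N11, C4, N2, N8, with its two carbons opposite each other and its four nitrogens in two adjacent pairs. Its partner is acetylene: C6 and C10 joined by a triple bond, with one hydrogen on each carbon. C5 carries a methylene group, and that methylene is bound through oxygen to an acetyl group, which makes the side chain an acetate ester. C4 carries a hydrogen. On the right stands a single bicyclic molecule, with C5 and C4 as bridgeheads linked by three two-atom bridges: N3-N11, N2-N8 and C6-C10. The ring bonds C5-N3, C5-N8, C4-N2 and C4-N11 each drop to a single bond. N3-N11 and N2-N8 each rise to a double bond, and C6-C10 goes from triple to double. C5 ends up bound to N3, N8, C6 and the methylene carbon, and C4 to N11, N2, C10 and its hydrogen.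

Reaction energies are differences between the separate, relaxed molecules of the two sides; the comparison is of electronic energies in the gas phase; the two levels differ in how the energy is computed, not in the structures: the geometries are those of B3LYP-D3(BJ)/def2-SVP. This step's reaction energy reads -36.7 kcal/mol at B3LYP/def2-SVP and -43.0 kcal/mol at B3LYP-D3(BJ)/def2-SVP, a shift of -6.3 kcal/mol. For this class (182 counted steps), the shift has a median of -8.8 kcal/mol, eight of ten from -11.0 kcal/mol to -6.9 kcal/mol; this step is among those counted and lies over that span. Given a further step of the class, take 8.8 kcal/mol off the value at B3LYP/def2-SVP, and the result estimates that step's reaction energy at B3LYP-D3(BJ)/def2-SVP, with a margin of 2.2 kcal/mol, as far as that span reaches from the median; such a margin covers the move from one level to the other and says nothing of the error left at the second. On this step: -36.7 kcal/mol less 8.8 kcal/mol gives -45.5 kcal/mol; the value computed at B3LYP-D3(BJ)/def2-SVP is -43.0 kcal/mol, a gap of 2.5 kcal/mol, outside the margin; if the 8.8 kcal/mol is left out, the gap comes to 6.3 kcal/mol.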